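Before any energy is quoted, it pays to ask what the drawing alone tells. In `[H]/N=[C:2](/C(N)=O)[NH:9][C:3](O)=[O:4]` the carbon C2 carries an imine nitrogen with its hydrogen, a primary amide group, and the nitrogen N9. N9 holds one hydrogen and links C2 to C3. C3 in turn bears a hydroxyl group and the doubly bonded oxygen O4. The product `[H]/N=[C:2](/C(N)=O)[O:4]/[C:3](O)=[N:9]/[H]` has the same groups on C2 and on C3, but the link between the two carbons is now O4.

What has to happen to get there? C2-O4 forms. N9-C2 breaks. N9-C3 rises to a double bond, and C3-O4 drops to a single bond. N9 keeps its hydrogen throughout, so the group on C2 has simply turned round, from its nitrogen end to its oxygen end. At the saddle point the reacting atoms C2, N9, C3 and O4 form a ring of four atoms.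

How high is the climb through such a ring, and where does the product end lie against the reactant end? A number means nothing until its convention is fixed: energies are given in electronic energy at B3LYP-D3(BJ)/def2-SVP in the gas phase, unless something else is named, and a barrier is counted from the minimum at the reactant end of the path. The saddle point and the minima on both sides were optimised at that level, and every other level below is a single point on those structures. The optimisation yields a barrier in electronic energy above the minimum at the reactant end of the path at B3LYP-D3(BJ)/def2-SVP in the gas phase that comes to 66.0 kcal/mol. Between the two ends it finds a 35.8 kcal/mol reaction energy in electronic energy between the minima at the two ends of the path at B3LYP-D3(BJ)/def2-SVP in the gas phase.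

How much of this depends on the level chosen? The next level to try returns a barrier in electronic energy above the minimum at the reactant end of the path at M06-2X/def2-TZVP//B3LYP-D3(BJ)/def2-SVP in the gas phase that comes to 65.1 kcal/mol. As for the difference, going from B3LYP-D3(BJ)/def2-SVP to M06-2X/def2-TZVP//B3LYP-D3(BJ)/def2-SVP, in electronic energy in the gas phase, moves the barrier, counted from the minimum at the reactant end of the path, by 0.9 kcal/mol, which counts as about the same. The same single points leave a 31.8 kcal/mol reaction energy in electronic energy between the minima at the two ends of the path at M06-2X/def2-TZVP//B3LYP-D3(BJ)/def2-SVP in the gas phase.

And the third level? There the calculation has a barrier in electronic energy above the minimum at the reactant end of the path at ωB97M-V/def2-TZVP//B3LYP-D3(BJ)/def2-SVP in the gas phase that comes to 63.5 kcal/mol, along with a 32.6 kcal/mol reaction energy in electronic energy between the minima at the two ends of the path at ωB97M-V/def2-TZVP//B3LYP-D3(BJ)/def2-SVP in the gas phase. Set against the starting value, going from B3LYP-D3(BJ)/def2-SVP to ωB97M-V/def2-TZVP//B3LYP-D3(BJ)/def2-SVP, in electronic energy in the gas phase, lowers the barrier, counted from the minimum at the reactant end of the path, by 2.5 kcal/mol.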